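The bonds that have to be made and broken can be read from the labelled reaction `C[C:7](C)=[S+:4][O-:8].c1cc([C:6]#[CH:3])ccn1>>C[C:7]1(C)[S:4][O:8][C:6](c2ccncc2)=[CH:3]1`. As drawn, from left to right, this step is a 1,3-dipolar cycloaddition of a sulfine (a thiocarbonyl oxide) to an alkyne. Two bonds form, C7-C3 and O8-C6, and the drawing shows none that breaks outright. C7-S4 drops to a single bond, and C3-C6, a triple bond on the left, stands as a double bond on the right. In the sulfine `C[C:7](C)=[S+:4][O-:8]`, C7 carries two methyl groups and is doubly bonded to S4, which bears a formal positive charge. O8 is bonded to S4 and bears a formal negative charge. The alkyne `[CH:3]#[C:6]c1ccncc1` has a hydrogen on C3, and C6 carries a pyridine ring through the ring carbon opposite the nitrogen. The two ends of the sulfine, C7 and O8, each meet one alkyne carbon: C7 is joined to C3 and O8 to C6, so the carbon with the pyridine ring ends up bonded to oxygen. The product `C[C:7]1(C)[CH:3]=[C:6](c2ccncc2)[O:8][S:4]1` holds a ring of five atoms, C7, S4, O8, C6 and C3, with both methyl groups still on C7 and both formal charges gone.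

The saddle point of this step and the minima on both sides were optimised at B3LYP-D3(BJ)/def2-SVP, and at the saddle point the reacting atoms form a ring of five atoms. Every other level here is a single point on those geometries. How high is the barrier, and how far does its value differ from level to level? How much energy separates the two sides of the reaction at each level? Energies are given in electronic energy at B3LYP-D3(BJ)/def2-SVP in the gas phase, unless something else is named, and a barrier is counted from the separated molecules.

Two of the other levels differ from the geometry's own level in both functional and basis set, and one differs in the functional alone. The shifts are taken one functional after another. For the opening single point, going from B3LYP-D3(BJ)/def2-SVP to M06-2X/6-31G(d)//B3LYP-D3(BJ)/def2-SVP, in electronic energy in the gas phase, raises the barrier, counted from the separated molecules, by 4.1 kcal/mol. Next, going from B3LYP-D3(BJ)/def2-SVP to PBE0-D3(BJ)/def2-TZVP//B3LYP-D3(BJ)/def2-SVP, in electronic energy in the gas phase, raises the barrier, counted from the separated molecules, by 5.7 kcal/mol. For the remaining level, going from B3LYP-D3(BJ)/def2-SVP to ωB97X-D/def2-SVP//B3LYP-D3(BJ)/def2-SVP, in electronic energy in the gas phase, raises the barrier, counted from the separated molecules, by 5.6 kcal/mol.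

What, then, are the barriers themselves? On the geometries optimised at B3LYP-D3(BJ)/def2-SVP, the saddle point's and those of the minima on both sides, the barrier in electronic energy above the separated molecules in the gas phase comes to 12.9 kcal/mol at B3LYP-D3(BJ)/def2-SVP, 16.9 kcal/mol at M06-2X/6-31G(d), 18.5 kcal/mol at PBE0-D3(BJ)/def2-TZVP and 18.5 kcal/mol at ωB97X-D/def2-SVP.

The two ends of the step remain: the separated sulfine and alkyne on one side, the ring on the other. For the level of the optimisation, the calculation gives a -60.3 kcal/mol reaction energy in electronic energy between the separate, relaxed molecules of the two sides at B3LYP-D3(BJ)/def2-SVP in the gas phase. The single point in the same sequence of levels yields a -64.6 kcal/mol reaction energy in electronic energy between the separate, relaxed molecules of the two sides at M06-2X/6-31G(d)//B3LYP-D3(BJ)/def2-SVP in the gas phase. Next stands a -50.3 kcal/mol reaction energy in electronic energy between the separate, relaxed molecules of the two sides at PBE0-D3(BJ)/def2-TZVP//B3LYP-D3(BJ)/def2-SVP in the gas phase. The series closes with a -64.6 kcal/mol reaction energy in electronic energy between the separate, relaxed molecules of the two sides at ωB97X-D/def2-SVP//B3LYP-D3(BJ)/def2-SVP in the gas phase.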